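Look at what sits on the reacting atoms in `F/[C:2]([CH3:1])=[CH:3]/[CH:4]=[CH:9]/c1ccccc1>>F[C:2](=[CH2:1])/[CH:3]=[CH:4]\[CH2:9]c1ccccc1`. C1 is a methyl carbon on C2, and C2 carries the fluorine. C9 lies at the other end of the chain and carries the phenyl ring. H1 starts on C1 and ends on C9.

As drawn, from left to right, this step is a [1,5]-sigmatropic hydrogen shift.

Read the drawing bond by bond: H1-C1 breaks, H1-C9 forms, C1-C2 rises to a double bond, C3-C4 rises to a double bond, C2-C3 drops to a single bond and C4-C9 drops to a single bond.

How high should the barrier be, judged from the structures alone? The forecaster reasoned that bending the chain into a near-cis arrangement would cost energy. It thought that the new bond at C9 would only partly repay the breaking one. It expected the phenyl ring to ease the barrier slightly. It judged that the fluorine would have a mild influence. It assumed that a count from the lowest minimum would also include the rotation into the cyclic arrangement.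

And the energy of the product? The forecaster argued that the product would lose the conjugation between the phenyl ring and the chain. It also reasoned that the fluorine-bearing alkene would lose substitution. The forecaster concluded that these losses would make the step uphill.

Now you can turn to the calculation. The setting, unless another is named: electronic energy, ωB97M-V/def2-TZVP//B3LYP-D3(BJ)/def2-SVP, the gas phase, with a barrier measured from the reactant at its lowest located minimum.

Here the saddle point stands at a 41.5 kcal/mol barrier at ωB97M-V/def2-TZVP//B3LYP-D3(BJ)/def2-SVP in the gas phase, in electronic energy, above the reactant at its lowest located minimum. The blind forecast of 36.0 kcal/mol for the barrier in electronic energy above the reactant at its lowest located minimum at ωB97M-V/def2-TZVP//B3LYP-D3(BJ)/def2-SVP in the gas phase lies 5.5 kcal/mol under the calculated value.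

You can quote that same saddle point in other kinds of energy. Next on the ladder comes a 38.7 kcal/mol barrier at ωB97M-V/def2-TZVP//B3LYP-D3(BJ)/def2-SVP in the gas phase, in electronic energy with zero-point energy, above the reactant at its lowest located minimum. Enthalpy brings a 37.9 kcal/mol barrier at ωB97M-V/def2-TZVP//B3LYP-D3(BJ)/def2-SVP in the gas phase, in enthalpy, above the reactant at its lowest located minimum. Free energy brings a 40.0 kcal/mol barrier at ωB97M-V/def2-TZVP//B3LYP-D3(BJ)/def2-SVP in the gas phase, in free energy (harmonic, 1 atm), above the reactant at its lowest located minimum.

What about the low modes? The treatment after Grimme gives each vibration an entropy between that of a harmonic oscillator and that of a free rotor, closer to the rotor the softer the vibration, while zero-point energy and enthalpy stay harmonic. That treatment leads to a 39.7 kcal/mol barrier at ωB97M-V/def2-TZVP//B3LYP-D3(BJ)/def2-SVP in the gas phase, in free energy (low modes after Grimme, 1 atm), above the reactant at its lowest located minimum.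

Change the standard state and the harmonic count stands at a 40.0 kcal/mol barrier at ωB97M-V/def2-TZVP//B3LYP-D3(BJ)/def2-SVP in the gas phase, in free energy (harmonic, 1 M), above the reactant at its lowest located minimum. The count with the Grimme treatment stands at a 39.7 kcal/mol barrier at ωB97M-V/def2-TZVP//B3LYP-D3(BJ)/def2-SVP in the gas phase, in free energy (low modes after Grimme, 1 M), above the reactant at its lowest located minimum.

From where is all of this counted? So far the zero has been the reactant at its lowest located minimum. Back in electronic energy, take the minimum at the reactant end of the path as the zero, and you have a 38.8 kcal/mol barrier at ωB97M-V/def2-TZVP//B3LYP-D3(BJ)/def2-SVP in the gas phase, in electronic energy, above the minimum at the reactant end of the path.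

Where does the step lead? The step ends with a 7.0 kcal/mol reaction energy at ωB97M-V/def2-TZVP//B3LYP-D3(BJ)/def2-SVP in the gas phase, in electronic energy, between the reactant and the product, each at its lowest located minimum. The blind forecast of 6.0 kcal/mol for the reaction energy in electronic energy between the reactant and the product, each at its lowest located minimum at ωB97M-V/def2-TZVP//B3LYP-D3(BJ)/def2-SVP in the gas phase lies 1.0 kcal/mol under the calculated value and counts as a hit. The path itself shows a 5.2 kcal/mol reaction energy at ωB97M-V/def2-TZVP//B3LYP-D3(BJ)/def2-SVP in the gas phase, in electronic energy, between the minima at the two ends of the path. The geometry method shows an 8.1 kcal/mol reaction energy at B3LYP-D3(BJ)/def2-SVP in the gas phase, in electronic energy, between the minima at the two ends of the path.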